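The forecaster could see the drawn structures, the bonds that change, the level and the medium. It could see no number of the calculation. I start from the same drawing: `C/[CH:5]=[CH:4]/[C:1](C)(O)[OH:6]>>C[CH:5]([OH:6])/[CH:4]=[C:1](\C)O`.

I read the reactant first. C1 carries a methyl group and two hydroxyl groups, and O6 is one of those hydroxyl oxygens. C4 and C5 share the double bond. C5 carries the other methyl group. In the product, O6 sits on C5 and the double bond joins C1 and C4. So C1-O6 breaks and C5-O6 forms. C5-C4 drops to a single bond, and C1-C4 rises to a double bond. The reacting atoms O6, C1, C4 and C5 form a ring of four atoms at the transition state.

Now I follow the forecaster's reasoning. The forecaster pictured a hydroxyl group shifting across an allylic framework. The forecaster argued that the ring would make this shift intrinsically difficult. It reasoned that the carbon-oxygen bond being broken was strong. It also reasoned that the new bond would be only partly formed at the saddle point. The forecaster expected the hydroxyl group that stays on C1 to feed electron density into the framework as C1-O6 stretched. It expected the methyl group on C1 to stabilise positive character there. The methyl group on C5 should help the receiving end a little. The forecaster concluded that these groups would pull the barrier down.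

Next, the forecaster judged both ends of the path to be comparably unstable. It reasoned that the overall change would be close to thermoneutral. That should place the transition state near the middle of the path. The forecaster expected the two carbon-oxygen bonds to have similar lengths there. It expected C5-O6 to be marginally longer than C1-O6, with the cationic stabilisation sitting on C1.

Now I turn to the calculation. I fix the convention before any energy: the level is ωB97M-V/def2-TZVP//B3LYP-D3(BJ)/def2-SVP in the gas phase and the energies are given in electronic energy, unless something else is named; a barrier is counted from the minimum at the reactant end of the path. How high is the climb? The barrier in electronic energy above the minimum at the reactant end of the path in the gas phase, always with the saddle point and the minima on both sides as optimised at B3LYP-D3(BJ)/def2-SVP, comes to 64.5 kcal/mol at B3LYP-D3(BJ)/def2-SVP, 69.9 kcal/mol at M06-2X/def2-TZVP and 65.3 kcal/mol at ωB97M-V/def2-TZVP. The blind forecast of 42.0 kcal/mol for the barrier in electronic energy above the minimum at the reactant end of the path at ωB97M-V/def2-TZVP//B3LYP-D3(BJ)/def2-SVP in the gas phase came out 23.3 kcal/mol too low.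

Now the other end of the path. The step carries a reaction energy in electronic energy between the minima at the two ends of the path at ωB97M-V/def2-TZVP//B3LYP-D3(BJ)/def2-SVP in the gas phase that comes to 6.7 kcal/mol. At this level, the step is more uphill than the nearly thermoneutral change that the forecaster expected. The path runs in one stage.

I take the breaking bond next. The calculation starts it from a C1-O6 distance of 1.41 Å at the reactant end of the path. Then comes a C1-O6 distance of 2.17 Å at the transition state. The forecast of 2.02 Å for C1-O6 came out 0.15 Å too short, which counts as a hit.

The new bond is my next stop. Its end point is a C5-O6 distance of 1.43 Å at the product end of the path. The optimised structure of the saddle has a C5-O6 distance of 2.12 Å at the transition state. The forecast of 2.10 Å for C5-O6 came out 0.02 Å too short, which counts as a hit. C1-O6 at the transition state, 2.17 Å, is longer than C5-O6, 2.12 Å.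

How far has each bond come? I need the definitions for that question: the charges are IAO charges and the bond orders are of Wiberg's kind, in the IAO basis, at B3LYP-D3(BJ)/def2-SVP. The two bonds to O6 show C5-O6 with a bond order of 0.37 at the transition state and C1-O6 with a bond order of 0.31. The carbon chain shows C5-C4 with a bond order of 1.47 and C1-C4 with a bond order of 1.30.

I pair each atom's charges. I begin with O6 with a charge of -0.54 e at the reactant end of the path, then O6 with a charge of -0.76 e at the transition state. I add C5 with a charge of -0.11 e at the reactant end of the path, then C5 with a charge of 0.06 e at the transition state. The third pair is C1 with a charge of 0.41 e at the reactant end of the path, then C1 with a charge of 0.39 e at the transition state.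

Now I measure the progress of the two bonds to O6. C5-O6 has covered 38% of the way to its product bond order, and C1-O6 has covered 69% of the way to its product bond order. C1-O6 is further along than C5-O6 at the transition state. The two forming and breaking bonds have made 54% of their change in bond order on average at the transition state. The blind forecast that the transition state would be central holds: this is a central transition state.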